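How high is the barrier for `c1(c(C(N([C:2]([O:9][C:8]([CH3:1])(C)C)=[O:4])c2ccccc2)=S)coc2c1cc(c(c2)Cl)Cl)=O>>[CH2:1]=[C:8](C)C.c1ccccc1N(C(c1coc2cc(c(cc2c1=O)Cl)Cl)=S)[C:2](=[O:9])[OH:4]`, and where does H1 sit at the saddle point?

Good question, so let us go slowly. On seeing these structures, the forecaster pictured the transition state as a tight ion pair with a cation-like tert-butyl fragment on a carboxylate-like unit. The reaction is a loss of isobutene from a tert-butyl carbamate.

Let us read the drawing together. The tert-butyl group is bonded through its central carbon C8 to O9, and O9 is bonded to the carbonyl carbon C2. C1 is one of the methyl carbons on C8, and it carries H1. C2 also bears its carbonyl oxygen O4 and a nitrogen. That nitrogen carries a phenyl group and a thiocarbonyl group, which is joined to a fused ring system with two chlorines. In the products O4-H1 is a new bond, and C8-O9 and C1-H1 are lost. C8-C1 becomes a double bond in isobutene. In the acid, C2-O4 drops to a single bond and O9-C2 becomes double.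

Now the barrier, as the forecaster saw it. The forecaster reasoned that the phenyl and thiocarbonyl groups would pull the nitrogen lone pair away from the carbonyl. That pull should make the departing carboxylate-like fragment a better leaving group. The forecaster argued that O4 would become slightly less basic, but that charge separation would be the main cost. The barrier should therefore come out somewhat under that of a simple tert-butyl ester.

Next, the hydrogen. The forecaster reasoned that a strongly basic carboxylate-like oxygen would pull H1 from a cation-like methyl group. H1 should therefore be caught between C1 and O4, at about equal distance from each.

Now let us turn to the calculation. The origin of both energies and geometries is a neural network potential named OrbMol v2. The potential imitates ωB97M-V in def2-TZVPD. A small network trained on related steps at the potential's target DFT level corrected each electronic energy. The measure is gas-phase electronic energy, from the minimum at the start of the path.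

For the step as drawn, the calculation shows a 39.1 kcal/mol barrier. The blind forecast of 36.0 kcal/mol for the barrier lies 3.1 kcal/mol under the calculated value. Next comes a 13.3 kcal/mol reaction energy, from one end of the path to the other, with the products still together as one complex. The path started from a single starting conformer.

What do the bonds look like? GFN2-xTB supplied the Wiberg bond orders. Around C8 the structure has C8-O9 with a bond order of 0.13 in the transition state and C8-C1 with a bond order of 1.38. Around C2 it has C2-O4 with a bond order of 1.37 and O9-C2 with a bond order of 1.53.

Let us take the lengths of the bonds that are lost. The molecule has C8-O9 measuring 1.47 Å in the path's first minimum and C1-H1 measuring 1.09 Å in the path's first minimum. Then comes C8-O9 measuring 2.30 Å at the saddle point. Now to your hydrogen: the bond it leaves has C1-H1 of length 1.24 Å at the saddle point. The guess of 1.30 Å for C1-H1 is 0.06 Å longer than the calculated value. The bond that forms has O4-H1 at 0.98 Å at the path's end and O4-H1 measuring 1.43 Å at the saddle point. The forecast of 1.33 Å for O4-H1 is 0.10 Å shorter than the calculated value. Zero-point energy is not part of the electronic energies, and a hydrogen moves in this step.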